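`CO[C:6]1=[CH:2][C@@H:11]2[CH:3]=[C:10](c3ccccc3)[C@H:4]1[C:1](=O)[O:7]2>>O=[C:1]=[O:7].CO[c:6]1[cH:4][c:10](-c2ccccc2)[cH:3][cH:11][cH:2]1`

`CO[C:6]1=[CH:2][C@H:11]2[CH:3]=[C:10](C(F)(F)F)[C@@H:4]1[C:1](=O)[O:7]2>>O=[C:1]=[O:7].CO[c:6]1[cH:4][c:10](C(F)(F)F)[cH:3][cH:11][cH:2]1`

One class holds both reactions shown: taken from left to right as drawn, either one is a retro-Diels-Alder loss of carbon dioxide from the bicyclic adduct of a 2-pyrone and an alkyne.

The single change between the two structures is the group on C10: a phenyl group in the phenyl member, a trifluoromethyl group in the trifluoromethyl member. The left-hand side of each reaction is one bicyclic molecule with bridgeheads C4 and C11. Three bridges join them: C6 and C2, double-bonded, with a methoxy group on C6; C10 and C3, double-bonded; and the lactone bridge of the carbonyl carbon C1 and the ring oxygen O7. The right-hand side holds two molecules: carbon dioxide, made of C1, O7 and the carbonyl oxygen, and a benzene ring of C4, C6, C2, C11, C3 and C10 that carries the methoxy group on C6 and the changed group on C10. In both reactions C4-C1 and C11-O7 break, and no new bond joins two atoms that are unbonded on the left. O7-C1 rises to a double bond. C4-C10, C4-C6, C3-C11 and C11-C2 gain double-bond character, and C10-C3 and C6-C2, double on the left, become ring bonds of the benzene ring. On the left the changed group sits on C10, an end of the C10-C3 double bond and next to C4, which is one end of the breaking C4-C1. On the right it sits on C10 of the benzene ring, with C4 between it and the methoxy-bearing C6.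

Structures are not part of the comparison: reactants and products are the gas-phase ones in both media; which member has the lower, that is the more negative, reaction energy is said only for differences above 1.0 kcal/mol; neither the kind of energy nor the level changes: each number is an electronic reaction energy at B3LYP-D3(BJ)/def2-SVP; right-hand side less left-hand side, taken between the separate, relaxed molecules of the two sides: that is either member's reaction energy. Taken in the gas phase, the reaction energy is -44.0 kcal/mol in the phenyl member's case and -46.3 kcal/mol in the trifluoromethyl member's, so that the trifluoromethyl member lies 2.3 kcal/mol lower. In a conductor-like polarizable continuum model of toluene the phenyl member shows a reaction energy of -42.4 kcal/mol, the trifluoromethyl member one of -44.6 kcal/mol: the trifluoromethyl member is lower in reaction energy by 2.2 kcal/mol. On paper, the trifluoromethyl member's reaction forwards and the phenyl member's backwards add up to an exchange, whose energy is the trifluoromethyl member's reaction energy less the phenyl member's. The shifts from the gas phase to the conductor-like model of toluene are +1.6 kcal/mol (the phenyl member) and +1.7 kcal/mol (the trifluoromethyl member): the difference goes from -2.3 kcal/mol to -2.2 kcal/mol, a change of 0.1 kcal/mol. For 329 counted pairs from 247 reactions of the class, this change of medium shifts a reaction energy by 1.6 kcal/mol and the difference within a pair by 0.1 kcal/mol, median sizes; in eight pairs out of ten the difference changes by at most 0.3 kcal/mol; a lower member can be named in the gas phase in 250 pairs: in the conductor-like model of toluene the same member is lower in 242, the other in none, and the call is too close in 8; this pair is one of the pairs counted for the class. Looking ahead to the next pair of this class, take the difference in the conductor-like model of toluene to be its value in the gas phase: within 0.3 kcal/mol of that value eight times out of ten; the lower member stays the lower in 242 of 250 pairs that can be ranked; single reaction energies are shifted at least twice as much, 1.6 kcal/mol against 0.1 kcal/mol in the median; the 0.3 kcal/mol reflects how the differences scatter, not how accurate the continuum model is. Held against that rule, this pair's difference changes by 0.1 kcal/mol, within the rule's 0.3 kcal/mol; the trifluoromethyl member stays the lower member, in the gas phase and in the conductor-like model of toluene.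

How often such an estimate holds was counted on some computed cases of the class; for further cases it may hold less often.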